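At the reactant end of the path stands `C[N:4]([C:3]#N)[C-:9]=[NH2+:2]`. Here N4 carries three substituents: a methyl group, the cyano carbon C3, and C9. As drawn, C9 bears a formal negative charge and is doubly bonded to N2, which carries two hydrogen atoms and a formal positive charge. C9 and C3 are both attached to N4 and have no bond to each other. The product is `C/[N:4]=[C:9](/[C:3]#N)[NH2:2]`. In it the cyano group sits on C9, N4 keeps only its methyl group and C9, and N2 is a neutral amino nitrogen.

Comparing the two structures gives the list of changes. C9-C3 forms. N4-C3 breaks. As drawn, C9-N2 drops to a single bond, and C9-N4 rises to a double bond. The cyano group thus moves from N4 to the neighbouring atom C9, and at the transition state C9, C3 and N4 make up a three-membered ring, while C9-N2 lies outside it.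

Several questions remain open. Where do C3, C9 and N4 stand at the start of the stretch in which the bonds change, and what is the energy there? Where on that stretch does the transition state lie? How high is the barrier? Do the new bond and the breaking bond change together or one after the other?

Two conventions are needed for the answers. For the energies, unless something else is named, an energy here is an electronic energy at B3LYP-D3(BJ)/def2-SVP in the gas phase, and a barrier is counted from the minimum at the reactant end of the path. For the electronic description, the bond orders are of Wiberg's kind, in the IAO basis and the charges are IAO charges.

The place to look at the start is the triangle of C9, C3 and N4, namely the distance across the open side and the bond that still holds the cyano group. In the calculation, at 3% of the stretch of the path in which the bonds change the electronic energy at B3LYP-D3(BJ)/def2-SVP in the gas phase is 20.4 kcal/mol above the minimum at the reactant end of the path, with C9-C3 at 2.03 Å (bond order 0.10), N4-C3 at 1.36 Å (1.10).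

The next thing to locate is the top of the profile. Computed along the same coordinate, the transition state comes at 57% of the stretch of the path in which the bonds change. The climb to this saddle point is a barrier in electronic energy above the minimum at the reactant end of the path at B3LYP-D3(BJ)/def2-SVP in the gas phase that comes to 38.9 kcal/mol. On the same geometries the calculation also yields a barrier in electronic energy above the minimum at the reactant end of the path at ωB97M-V/def2-TZVP//B3LYP-D3(BJ)/def2-SVP in the gas phase that comes to 42.7 kcal/mol.

Beyond the saddle point the same two sides of the triangle are the ones to watch, now on the way to the product. On the product side, at 76% of the stretch of the path in which the bonds change the electronic energy at B3LYP-D3(BJ)/def2-SVP in the gas phase is 34.2 kcal/mol above the minimum at the reactant end of the path, with C9-C3 at 1.47 Å (bond order 0.95), N4-C3 at 1.69 Å (0.42).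

There remains the question of sequence for the two bonds to C3. Judged over the whole stretch, along the path N4-C3 lags behind C9-C3.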